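Start with what sits around the reacting atoms in `C[BH-:3](C)/[O+:2]=[CH:1]/Cc1ccccc1F>>C[B:3](C)[O:2][CH2:1]Cc1ccccc1F`. Boron B3 carries two methyl groups and the hydrogen H3, and its fourth bond goes to oxygen O2. O2 bears no group of its own: it stands between B3 and C1, tied to B3 by a single line and to C1 by a double one. The formal charges are drawn on these two atoms, minus on B3 and plus on O2. C1 is the carbonyl carbon of an aldehyde. It carries one hydrogen and a methylene group, and that methylene joins it to a benzene ring. The ring has a fluorine atom on the carbon right beside the one that holds the methylene.

As drawn, from left to right, this step is a hydride shift from boron to carbon in the Lewis adduct of a borane and a carbonyl compound.

Now the atoms, one at a time. B3, O2 and C1 make a chain of three atoms, with H3 on the boron end. H3 leaves that end and arrives at the carbon end: H3-C1 forms and B3-H3 breaks. One bond forms, one breaks, and C1-O2 drops to a single bond. B3 and O2 are joined by a single line on both sides of the arrow. Counting neighbours gives a quick check on the drawing. B3 goes from four neighbours to three, its two methyl groups and O2. C1 goes from three neighbours to four: O2, the methylene, its own hydrogen and H3. O2 keeps its two neighbours, and both formal charges are gone in the product, `C[B:3](C)[O:2][CH2:1]Cc1ccccc1F`. The two methyl groups stay on B3, and the methylene stays on C1. The fluorine stays on its ring carbon. In the product the dimethylboron unit hangs on O2, and C1 has become a second methylene group, so O2 carries a chain of two carbons ending in the fluorinated ring.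

Counted from the minimum at the reactant end of the path, the energies are electronic, at B3LYP-D3(BJ)/def2-SVP in the gas phase; how far a bond has come is measured by the share made of its change in Wiberg bond order from end to end of the path. The barrier comes to 10.6 kcal/mol, the reaction energy to -49.1 kcal/mol. The saddle point in numbers: H3-C1 1.92 Å (bond order 0.10) and B3-H3 1.25 Å (bond order 0.80). 13%: so far, on the mean, the two forming and breaking bonds have come at the saddle point; over 180 steps of the class, computed alike, the median is 11%, and the middle eight tenths run from 4% to 14%: this step lies at the upper edge of that span, within a point of its end. These steps split at their median reaction energy, -37.6 kcal/mol: the more downhill half has its saddle points at a median of 12%, the other half at 9%: 3 points apart, the more downhill half the further along, but step by step the tie is weak (a correlation of -0.23 between reaction energy and progress; short of -0.50): in this class the two halves do not part clearly; this step is of the more downhill half. Taken class by class, 154 classes computed alike: the classes' saddle points lie at a median of 26% in the third with the most downhill median reaction energies (-108.0 kcal/mol to -35.0 kcal/mol), 39% in the middle third, 51% in the third at the uphill end (-10.0 kcal/mol to +38.3 kcal/mol); this step's class, at -37.6 kcal/mol, belongs to the first third; for related steps textbooks know this direction, the more downhill the earlier the saddle point, as the Hammond postulate; inside this step's own class, as said, the halves do not show it. On a next step of this step's class allow for 7 points to either side of the class's median: eight of ten or more of its steps lie within that.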